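Bonds to make in `C=CC[N+:3](=[CH2:1])[O-:6].CO[C:4](C)=[CH2:7]>>C=CC[N:3]1[CH2:1][C@:4](C)(OC)[CH2:7][O:6]1`: C1-C4 and O6-C7. Bonds to break outright: none. C1-N3 drops to a single bond, and so does C4-C7. N3-O6 is a single bond in both drawings.

Now the partners, one at a time. The nitrone `C=CC[N+:3](=[CH2:1])[O-:6]` has a formal plus charge on N3 and a formal minus charge on O6. C1 is a terminal methylene, double-bonded to N3, and the third substituent on N3 is an allyl group. The carbon-carbon double bond of that allyl group stands unchanged in the product, so I can leave it out of the bookkeeping. The partner is the enol ether `[CH2:7]=[C:4](C)OC`. C4 and C7 share its double bond, C4 carries a methyl and a methoxy group, and C7 is a terminal methylene.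

Which end goes to which end? The product `C=CC[N:3]1[CH2:1][C@:4](C)(OC)[CH2:7][O:6]1` answers that: C1 is bonded to C4, the substituted carbon, and O6 is bonded to C7, the terminal one. Walking round the ring as drawn gives N3, C1, C4, C7, O6 and back to N3, so this is a five-membered isoxazolidine, and both formal charges are gone. C4 now holds the methyl group, the methoxy group and its two ring neighbours, and its configuration is specified in the drawing. N3 keeps the allyl group and is bonded to C1 and O6.

At the transition state the reacting atoms form a five-membered ring, and the calculation has it exo. Endo and exo go by the alkene's methyl group here, and not by its ether group. How high is that saddle point?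

Each number in a solvent rests on single points at the gas-phase geometries, in electronic energy at B3LYP-D3(BJ)/def2-SVP, and is set against the gas phase; the barrier is counted from the complex of the two partners; up to 0.5 kcal/mol counts as about the same. This step carries a barrier of 17.9 kcal/mol in the gas phase. In the conductor-like model acetonitrile raises the barrier by 2.9 kcal/mol and toluene raises it by 1.5 kcal/mol. In SMD acetonitrile raises the barrier by 2.5 kcal/mol and toluene raises it by 1.2 kcal/mol. The conductor-like model and SMD lie within 0.5 kcal/mol of each other in the barrier, for each solvent. The charges are IAO charges. The labelled atoms are C1, N3 and O6 of the nitrone and C4 and C7 of the enol ether: C1-C4 and O6-C7 form there, C1-N3 and C4-C7 each drop to a single bond, and N3-O6 is drawn single on both sides. Signs aside, the labelled atoms bear 0.44 e less charge at the transition state than at the reactant end of the path. Of every 100 steps computed alike whose labelled atoms bear over 0.10 e less charge, signs aside, at the transition state, acetonitrile in the conductor-like model lowers the barrier in 31, leaves it about the same in 36 and raises it in 33: this step is one of the 33 with the higher barrier; in SMD acetonitrile raises this step's barrier.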